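In `N[O:1][CH:6]=O` the oxygen O1 carries an amino group on one side and the formyl carbon C6 on the other; C6 in turn bears a hydrogen and a doubly bonded oxygen. The second molecule, `[C-:5]#[O+:4]`, consists of the carbon C5 and the oxygen O4 alone, drawn with a triple bond and with formal charges on both atoms. The product `N[O:1][C:5](=[O:4])[CH:6]=O` has C5 standing between O1 and C6. Read from the drawings, carbon monoxide is inserted into the ester linkage: C5-C6 forms, C5-O1 forms, and C6-O1 breaks. O4 stays on C5 and ends as the oxygen of a new carbonyl group, while the formyl group on C6 keeps its hydrogen and its own oxygen and becomes an aldehyde next to that carbonyl group. At the saddle point the atoms O1, C5 and C6 make up a three-membered ring, and the bond C5-O4 lies outside it.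

The saddle point and the minima on both sides of it were optimised at B3LYP-D3(BJ)/def2-SVP in the gas phase; every other level enters as a single point on those geometries. How high is the barrier of this insertion, and by how much does the number differ when another level is named beside it? For the energies that answer this, barriers are counted from the separated molecules; unless something else is named they are given in electronic energy, in the gas phase, at B3LYP-D3(BJ)/def2-SVP.

The shifts come before the barriers themselves, starting with the level that keeps the basis set of the geometry. In the calculation, going from B3LYP-D3(BJ)/def2-SVP to B3LYP/def2-SVP//B3LYP-D3(BJ)/def2-SVP, in electronic energy in the gas phase, raises the barrier, counted from the separated molecules, by 2.7 kcal/mol. Two levels with another basis set remain. For the one, going from B3LYP-D3(BJ)/def2-SVP to M06-2X/def2-TZVP//B3LYP-D3(BJ)/def2-SVP, in electronic energy in the gas phase, raises the barrier, counted from the separated molecules, by 9.8 kcal/mol. For the other, going from B3LYP-D3(BJ)/def2-SVP to ωB97M-V/def2-TZVP//B3LYP-D3(BJ)/def2-SVP, in electronic energy in the gas phase, raises the barrier, counted from the separated molecules, by 9.2 kcal/mol.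

What, then, are the heights from which these differences are taken? Set side by side for this one saddle point, the barrier in electronic energy above the separated molecules in the gas phase, always with the saddle point and the minima on both sides as optimised at B3LYP-D3(BJ)/def2-SVP, comes to 47.5 kcal/mol at B3LYP-D3(BJ)/def2-SVP, 50.2 kcal/mol at B3LYP/def2-SVP, 57.3 kcal/mol at M06-2X/def2-TZVP and 56.7 kcal/mol at ωB97M-V/def2-TZVP.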